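`C/[C:1](=[N:3]\O)[C:7](=[O:9])[N:2](C)C>>C[C:1]([N:3](O)[N:2](C)C)=[C:7]=[O:9]`

Is the dimethylamino nitrogen N2 any different in charge at the transition state from what it is at the two ends of the path?

As drawn, `C/[C:1](=[N:3]\O)[C:7](=[O:9])[N:2](C)C` is an oxime whose imine carbon carries a methyl group and a dimethylamide group. The product `C[C:1]([N:3](O)[N:2](C)C)=[C:7]=[O:9]` is a ketene whose substituted carbon carries the same methyl group and a nitrogen that bears a hydroxyl group and the dimethylamino group. One bond forms, N2-N3, and one bond breaks, N2-C7; the dimethylamino group thus leaves the carbonyl carbon for the oxime nitrogen.

Reactant end of the path, transition state, product end: in that order, the labelled atoms' IAO charges, at B3LYP-D3(BJ)/def2-SVP, in e: N2 -0.16, -0.02, -0.14; C7 0.39, 0.34, 0.38; C1 0.10, -0.10, -0.08; N3 -0.12, -0.03, 0.00; O9 -0.49, -0.50, -0.28.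

N2 is the amide nitrogen of the reactant, with two methyl groups and the carbonyl carbon C7 as neighbours, and in the product it is bonded to N3. In the calculation, N2 is more positive at the transition state than at either end of the path: by 0.14 e than at the reactant end, by 0.12 e than at the product end. C1 is the former imine carbon, which holds the methyl group and stands between N3 and C7 on both sides of the drawing. The computed charges show that among the labelled atoms C1 has become more negative by 0.20 e on the way to the transition state, more than any other.

The Wiberg bond orders (IAO basis, at B3LYP-D3(BJ)/def2-SVP) of the bonds that change, each at the reactant end of the path, at the transition state and at the product end: N2-N3 0.01, 0.62, 1.04; N2-C7 1.22, 0.77, 0.03; C7-C1 0.97, 1.38, 1.63; C7-O9 1.65, 1.66, 2.03; C1-N3 1.79, 1.13, 1.00.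

N2 is an end of both N2-N3 and N2-C7, whereas C1 is an end of neither and sits next to each of them, through N3 and through C7. For the migrating dimethylamino group, the synchronicity at the transition state is 0.79: it is counted only over the bonds that form or break (N2-N3 and N2-C7), not over those that only change their order, and 1 would mean that all of them have gone through the same share of their change in bond order. The atoms N2, N3, C1 and C7 make up the four-membered ring of the transition state, and the carbonyl oxygen O9 lies outside it. In the frequency analysis of that structure, the transition state has a single imaginary frequency of 357i cm-1; of the stretching of the two forming and breaking bonds in that mode N2-N3 makes up the largest share, 87%.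

For the passage of the dimethylamino group from C7 to N3 the calculation gives a barrier in electronic energy above the minimum at the reactant end of the path at ωB97M-V/def2-TZVP//B3LYP-D3(BJ)/def2-SVP in the gas phase that comes to 69.9 kcal/mol.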